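`COC(=O)[C@@H]1C[C@@H:2]2[N:7]=[N:1][C@H:6]1[CH:3]=[N:4]2`

Two bonds have to be broken, C6-N1 and N7-C2, and no bond has to be made between atoms that start apart, in the reaction `COC(=O)[C@@H]1C[C@@H:2]2[N:7]=[N:1][C@H:6]1[CH:3]=[N:4]2>>COC(=O)[C@@H]1C[CH:2]=[N:4][CH:3]=[CH:6]1.[N:1]#[N:7]`. As drawn, from left to right, this step is a retro-Diels-Alder loss of dinitrogen from the bicyclic adduct of an azine and an alkene. The reactant `COC(=O)[C@@H]1C[C@@H:2]2[N:7]=[N:1][C@H:6]1[CH:3]=[N:4]2` is a bicyclic molecule with C2 and C6 as its bridgeheads, and three bridges of two atoms each join them. One bridge consists of N7 and N1, two nitrogen atoms joined by a double bond. Another consists of C3 and N4, a carbon and a nitrogen joined by a double bond, with C3 bonded to C6 and N4 bonded to C2. The remaining bridge holds carbon alone: a methylene group bonded to C2, and a ring carbon that bears a methyl ester group and is bonded to C6. Any two of the bridges, with the two bridgehead atoms, make up a six-membered ring. C2, C3 and C6 carry one hydrogen each, while N1, N7 and N4 carry no substituent. The ester group therefore stands on a neighbour of C6, and the methylene group is the neighbour of C2. The products are dinitrogen, `[N:1]#[N:7]`, and the monocyclic ester `COC(=O)[C@@H]1C[CH:2]=[N:4][CH:3]=[CH:6]1`. With C6-N1 and N7-C2 broken, N1 and N7 leave as one molecule, and N1-N7 rises to a triple bond. The six atoms left in the ring are the ester-bearing carbon, the methylene carbon, C2, N4, C3 and C6. As drawn, C6-C3 rises to a double bond, N4-C3 drops to a single bond, and C2-N4 rises to a double bond. The product ring thus has its two double bonds linked through the single bond N4-C3. C2 keeps its hydrogen, the methylene group and N4 as neighbours, and C6 keeps its hydrogen, C3 and the ester-bearing carbon. Of the three stereocentres drawn in the reactant, the ester-bearing carbon alone remains one in the product. Counted from the minimum at the reactant end of the path, the energies are electronic, at B3LYP-D3(BJ)/def2-SVP in the gas phase; how far a bond has come is measured by the share made of its change in Wiberg bond order from end to end of the path. The step has a barrier of 7.4 kcal/mol and a reaction energy of -34.2 kcal/mol. The saddle point has C6-N1 at 1.87 Å (bond order 0.56) and N7-C2 at 1.78 Å (bond order 0.60). At the saddle point the two breaking bonds have come 38% of their way on the mean; its class, 376 steps computed alike, has a median of 39%, with eight of ten from 36% to 42%: this step lies inside that span. Up to a reaction energy of -35.3 kcal/mol, their median, these steps make up the more downhill half, with saddle points at a median of 38%; the other half at 39%: within a point of each other: in this class the two halves do not part; this step is of the less downhill half. Three classes computed alike, in the order of their median reaction energies, each with that median and with the median of how far the bonds have come at its saddle points: this step's class, 376 steps: -35.3 kcal/mol, 39%; an uncatalysed four-centre hydrosilylation of carbon dioxide, 44 steps: -12.1 kcal/mol, 49%; a four-centre beta-elimination of a 2-substituted ethylsilane, 117 steps: -7.2 kcal/mol, 54%. In this step's class the bonds have come within 3 points of the class's median in eight of ten or more of the steps: so much to allow for on a next step of the class.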